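`C[Si](C)(C)[N:4]=[N+:5]=[N-:1].C[C:6](C=O)=[CH2:8]`

Five atoms make up the ring in which the bonds change: N4, N5 and N1 of the azide, C6 and C8 of the alkene. The azide is `C[Si](C)(C)[N:4]=[N+:5]=[N-:1]`, and its trimethylsilyl group hangs on N4. The alkene is `C[C:6](C=O)=[CH2:8]`, where C6 carries a methyl group and the aldehyde group, while C8 is the methylene end. The product is `C[Si](C)(C)[N:4]1[N:5]=[N:1][CH2:8][C@:6]1(C)C=O`, a five-membered ring as drawn.

What has to happen can be read from the drawings. N4-C6 forms and N1-C8 forms, and these are the two new bonds that close the ring. C6-C8 drops to a single bond. N4-N5 drops to a single bond as well. The silyl group stays on N4 throughout, and the methyl and aldehyde groups stay on C6, which becomes a carbon with four different neighbours.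

Three things remain open. How do the two new bonds stand at each end of the path? Where on that path is the top? How high is the climb?

Two conventions come in here, ahead of any value. On the bonds, by bond order is meant the Wiberg bond order in the IAO basis, by charge the IAO charge. On the heights, energies are given in electronic energy at B3LYP-D3(BJ)/def2-SVP in the gas phase, unless something else is named, and a barrier is counted from the complex of the two partners.

Where do the four end atoms stand at the reactant end of the path? The distances to watch are those from N4 to C6 and from N1 to C8. In the calculation, at 2% of the stretch of the path in which the bonds change the electronic energy at B3LYP-D3(BJ)/def2-SVP in the gas phase is 9.2 kcal/mol above the complex of the two partners, with N4-C6 at 2.54 Å (bond order 0.04), N1-C8 at 2.53 Å (0.07).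

Do the changes come in separate portions or as a single event? Here the computed path is plain: along the path the bonds change in one stage.

How does each of the two new bonds move through that stretch? For the bond at the substituted carbon, N4-C6 reaches half of its change at 63% of the stretch of the path in which the bonds change. For the bond at the methylene end, N1-C8 reaches half of its change at 49% of that stretch.

Where is the top of the path? According to the computed profile, the transition state lies at 48% of that stretch. As a description of its character, judged by how far the bond changes have come, the transition state is central.

How high is that top? The optimised saddle point stands for a barrier of 22.3 kcal/mol in electronic energy above the complex of the two partners at B3LYP-D3(BJ)/def2-SVP in the gas phase. A second treatment of the same geometries yields a barrier of 26.0 kcal/mol in electronic energy above the complex of the two partners at ωB97M-V/def2-TZVP//B3LYP-D3(BJ)/def2-SVP in the gas phase.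

What remains is the product end, where the same two distances and the energy are the things to look at. There, at 100% of the stretch of the path in which the bonds change the electronic energy at B3LYP-D3(BJ)/def2-SVP in the gas phase is 1.8 kcal/mol below the complex of the two partners, with N4-C6 at 1.60 Å (bond order 0.86), N1-C8 at 1.50 Å (0.98).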